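I look at the drawing. `Cc1cc(C#N)cc(C)c1Oc1nc(Nc2ccc(C#N)cc2)ncc1S[CH2:5][C:2](=[O:3])[N:6]1[CH2:1][C@@H](NC(=O)OC(C)(C)C)C[CH2:4]1` I begin at the far end, on the benzene ring with its cyano group and two methyl groups. The methyl groups flank the oxygen that links this ring to a pyrimidine. The pyrimidine carries an amino bridge to a second ring, a cyanophenyl. Beside the oxygen link, a sulfur leaves the pyrimidine. From the sulfur I step to C5, a methylene, and then to C2, the carbonyl carbon that holds O3. C2 is bonded to N6, the nitrogen of a pyrrolidine. C1 and C4 are the ring carbons on N6. A carbamate with a tert-butyl group hangs on the ring carbon beside C1. The step is a rotation around the bond from carbon to nitrogen of a tertiary amide. The drawing leaves me questions. Which neighbour of N6 holds the side of O3? Does N6 stay in one plane on the way? How far does C2-N6 stretch? How steep is the climb, and do the two ends sit level? OrbMol v2 (a neural network potential) produced geometries and energies. I take the shape first. The side of O3 is held by C4 at the start and by C1 at the end. The torsion angle O3-C2-N6-C4 reads 60° at the transition state, against about -5° at the start and about 180° at the end. The dihedral angle O3-C2-N6-C1 is about -170° at the start, -55° at the transition state and about 0° at the end. At the transition state C4 and C1 straddle the carbonyl plane and lean toward O3. I read the axis and its nitrogen next. C2-N6 runs from 1.36 Å at the start to 1.44 Å at the saddle and to 1.35 Å at the end. At the start the angle sum at N6 is 359°, at the saddle point about 325°, at the end 360°. Then I check the carbonyl carbon. At the start C2-O3 is 1.22 Å, at the transition state 1.21 Å, at the end 1.22 Å. C2-C5 runs from 1.52 Å through 1.50 Å at the saddle to 1.51 Å. The group joined through C5-C2 turns as well. OrbMol v2 was trained to match ωB97M-V in def2-TZVPD. I turn to the energies. Counting starts at the starting form, with gas-phase electronic energy. The turn costs a barrier of 18.2 kcal/mol. A single starting conformer stands behind the barrier. The end minus the start comes to 0.4 kcal/mol, and the two count as level. Just one of the two ways over the top was calculated.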